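`CC(C)C/[C:9](=[CH:6]/[N-:4][N+:3]#[C:5]C)[CH3:2]`

H2-C5 has to be made and H2-C2 has to be broken, in `CC(C)C/[C:9](=[CH:6]/[N-:4][N+:3]#[C:5]C)[CH3:2]>>CC(C)C[C:9](/[CH:6]=[N:4]\[N:3]=[CH:5]\C)=[CH2:2]`. As drawn, from left to right, this step is a [1,6] shift of hydrogen from a methyl group, cis to the dipole on the far carbon of the vinyl group, to the nitrile carbon of an N-vinyl nitrile imine, giving an azine. This shift is one of two rival steps of this nitrile imine, and this calculation does not show it to beat the other, ring closure to a 4H-pyrazole.

Read the drawing atom by atom. H2 starts on C2, the methyl carbon attached to C9. C9 also carries the isobutyl group and is double-bonded to C6. C6 is bonded to N4, which has the formal negative charge, and N4 is bonded to N3, which has the formal positive charge. N3 is triple-bonded to C5, and C5 carries a methyl group of its own. So H2 has to cross from C2 to C5, the two ends of a chain of six heavy atoms.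

On the right of the drawing both formal charges are gone. The former H2 sits on C5, C2-C9 rises to a double bond, C9-C6 drops to a single bond, and C6-N4 rises to a double bond. N3-C5 is drawn triple on the left and double on the right, and N3-N4 is drawn single on both sides. No ring forms, and the chain of heavy atoms stays connected in the same order. H2 is the one atom that changes its neighbour; everything else is a shift of bonds along the chain.

What the drawing leaves open is the cost of moving H2 across, and the energy gap between the two ends. For the numbers that come, unless the sentence names something else, read every energy as electronic energy at B3LYP-D3(BJ)/def2-SVP in the gas phase and every barrier as measured from the minimum at the reactant end of the path. In the same way, bond orders are Wiberg bond orders in the IAO basis and charges are IAO charges.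

Take H2 and its distances to C2 and C5. In the calculation, the point at 7% of the stretch of the path in which the bonds change has an electronic energy at B3LYP-D3(BJ)/def2-SVP in the gas phase of 8.7 kcal/mol above the minimum at the reactant end of the path, with 1.95 Å for H2-C5 (bond order 0.06), 1.11 Å for H2-C2 (0.89).

Where does the transition state lie? The transition state comes at 51% of the stretch of the path in which the bonds change. Judged by how far the bond changes have come at the transition state, 46% on average (under 40% early, over 60% late), the transition state is central; the per cent of the stretch says where it lies on the way, which is another measure.

How high does it stand? The climb comes out as a 19.1 kcal/mol barrier at B3LYP-D3(BJ)/def2-SVP in the gas phase, in electronic energy, above the minimum at the reactant end of the path, with a 21.3 kcal/mol barrier at ωB97M-V/def2-TZVP//B3LYP-D3(BJ)/def2-SVP in the gas phase, in electronic energy, above the minimum at the reactant end of the path beside it. The path runs in one stage.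

Past the transition state, take H2 and its two distances again. The point at 93% of the stretch of the path in which the bonds change has an electronic energy at B3LYP-D3(BJ)/def2-SVP in the gas phase of 3.2 kcal/mol above the minimum at the reactant end of the path, with 1.10 Å for H2-C5 (bond order 0.86), 1.96 Å for H2-C2 (0.05). The point at 93% of that stretch is not the path's end: its energy stands 26.4 kcal/mol above the minimum at the product end of the path. The calculation gives a reaction energy of -23.2 kcal/mol at B3LYP-D3(BJ)/def2-SVP in the gas phase, in electronic energy, between the minima at the two ends of the path.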